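Here is the problem as it is set. We take `[H]/[N:7]=[C:1](\O)[CH2:3][CH:9]=C.[OH2:5]>>C=[CH:9][C:1](O)([NH2:7])[CH2:3][OH:5]`, in which a water molecule adds to `[H]/[N:7]=[C:1](\O)[CH2:3][CH:9]=C` while the vinyl group shifts, giving the single product `C=[CH:9][C:1]([NH2:7])(O)[CH2:3][OH:5]`. How high is the barrier, and which of the two new bonds to the heavy atoms, C1-C9 or C3-O5, is further along at the transition state? For the convention, the level is B3LYP-D3/TZVP in the gas phase and the energies are given in electronic energy, unless something else is named; a barrier is counted from the separate reactants, each as the data set optimised it on its own. Bond orders and charges are ours, at B3LYP-D3(BJ)/def2-SVP on the geometries of the RGD1 data set; the energies are that set's own, at B3LYP-D3/TZVP; the set assigned the saddle point to this reaction with a trained classifier, and it reports no path followed from it at a DFT level.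

Let us read the structures before anything else. In the reactant C1 carries the hydroxyl group, is doubly bonded to N7 and singly bonded to the methylene carbon C3, and C3 holds the vinyl carbon C9. Water brings O5 and H5. In the product C9 sits on C1, O5 sits on C3, and N7 has become an amino nitrogen that carries the former H5. So C1-C9 forms, C3-O5 forms and N7-H5 forms, whereas C3-C9 breaks and O5-H5 breaks. The double bond C1-N7 drops to a single bond. The reacting atoms make a ring of six atoms at the transition state.

What would one anticipate from this alone? The forecaster pictured a shift of the vinyl group from one carbon to its neighbour, and it reasoned that water is split over the nitrogen and the methylene carbon in the same saddle point. The forecaster judged this combination geometrically awkward, because the migrating carbon should bridge its two carbon neighbours while the oxygen would have to come in at the carbon that the vinyl group leaves. It thought that the hydroxyl group, the nitrogen lone pair and the bridging pi system of the vinyl group would help somewhat, but it expected a barrier above ordinary pericyclic values all the same. The forecaster concluded that both new bonds to the heavy atoms would still be long at the saddle point, to an equal degree.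

Now the height. For this step the calculation gives a 77.2 kcal/mol barrier in electronic energy at B3LYP-D3/TZVP in the gas phase (above the separate reactants, each as the data set optimised it on its own). On the barrier: the blind forecast of 58.0 kcal/mol for the barrier in electronic energy at B3LYP-D3/TZVP in the gas phase (above the separate reactants, each as the data set optimised it on its own) was 19.2 kcal/mol too low. Between the two sides the calculation gives a reaction energy of -2.0 kcal/mol in electronic energy at B3LYP-D3/TZVP in the gas phase (between the molecules of the two sides, each as the data set optimised it on its own). For the way back it gives a reverse barrier of 79.2 kcal/mol in electronic energy at B3LYP-D3/TZVP in the gas phase (above the product as the data set optimised it on its own).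

Next the geometry of the saddle point, where we ask about every changing distance in the ring. The calculation gives lengths of 1.62 Å for C1-C9 and 2.19 Å for C3-O5 and 1.66 Å for N7-H5 and 2.05 Å for C3-C9 and 1.03 Å for O5-H5 at the transition state. On the carbon-carbon contact: the forecast of 2.10 Å for C1-C9 was 0.48 Å too long. On the carbon-oxygen contact: the forecast of 2.10 Å for C3-O5 was 0.09 Å too short, which counts as a hit.

Distances alone do not tell us how far a bond has come, and we need one more definition: by bond order is meant the Wiberg bond order in the IAO basis, by charge the IAO charge, at B3LYP-D3(BJ)/def2-SVP on the data set's geometries. On the two new bonds to the heavy atoms, the bond order of C3-O5 at the transition state, 0.27, is smaller than that of C1-C9, 0.74. In terms of progress, C1-C9 stands at 75% of its change in bond order at the transition state, and C3-O5 stands at 27% of its change in bond order. The breaking carbon-carbon bond is the next to ask about: C3-C9 stands at 69% of its change in bond order, and C3-C9 is further along than C3-O5 at the transition state. What about the water's own hydrogen? There, O5-H5 stands at 25% of its change in bond order at the transition state, and N7-H5 stands at 23% of its change in bond order. The nitrogen end of the ring shows a C1-N7 bond order of 1.25. Over the whole set, on average the several forming and breaking bonds stand at 44% of their change in bond order, and the saddle point is central.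

In short: a barrier of 77.2 kcal/mol in electronic energy at B3LYP-D3/TZVP in the gas phase (above the separate reactants, each as the data set optimised it on its own); C1-C9 further along than C3-O5 at the transition state.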